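I start from the drawing: `C/[N:3]=[CH:7]/[O:2][C:6](=O)CC#N>>C[N:3]([CH:7]=[O:2])[C:6](=O)CC#N`. N3 carries a methyl group and is double-bonded to C7. C7 carries one hydrogen and is joined to O2. O2 links C7 to C6. C6 is a carbonyl carbon, and its methylene neighbour bears the cyano group.

As drawn, from left to right, this step is a Mumm rearrangement.

I commit to the bonds. N3-C6 forms. O2-C6 breaks. C7-O2 rises to a double bond. C7-N3 drops to a single bond.

Now I ask how hard this should be. The forecaster reasoned that the cyano group would make C6 a better electrophile toward N3. It reasoned, mistakenly, that O2 should also be a better leaving group, though the cyano group sits on the acyl group that moves, not on the imidate that leaves C6. The forecaster assumed that the methyl group would keep N3 nucleophilic. It expected N3 to attack C6 at an angle far from ideal. It mistakenly thought that the nitrogen lone pair would be partly engaged in the imine double bond, but that lone pair lies in the plane of the imine, orthogonal to the π bond. The forecaster concluded that the barrier should sit somewhat below those of unactivated analogues.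

The product side came next for the forecaster. It expected the product to be clearly favoured, with a true carbonyl at C7.

I need a height now. What follows is electronic energy at ωB97M-V/def2-TZVP on geometries from B3LYP-D3(BJ)/def2-SVP in the gas phase wherever nothing else is named, with each barrier counted from the reactant at its lowest located minimum. The calculation gives a barrier in electronic energy above the reactant at its lowest located minimum at ωB97M-V/def2-TZVP//B3LYP-D3(BJ)/def2-SVP in the gas phase that comes to 19.5 kcal/mol. The blind forecast of 28.0 kcal/mol for the barrier in electronic energy above the reactant at its lowest located minimum at ωB97M-V/def2-TZVP//B3LYP-D3(BJ)/def2-SVP in the gas phase was 8.5 kcal/mol too high.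

I change the kind of energy, one move at a time. Zero-point energy comes in with a barrier in electronic energy with zero-point energy above the reactant at its lowest located minimum at ωB97M-V/def2-TZVP//B3LYP-D3(BJ)/def2-SVP in the gas phase that comes to 18.6 kcal/mol. Enthalpy is my next stop, with a barrier in enthalpy above the reactant at its lowest located minimum at ωB97M-V/def2-TZVP//B3LYP-D3(BJ)/def2-SVP in the gas phase that comes to 18.3 kcal/mol. For the same move, going from electronic energy to enthalpy at B3LYP-D3(BJ)/def2-SVP in the gas phase lowers the barrier, counted from the reactant at its lowest located minimum, by 1.2 kcal/mol. Free energy brings a barrier in free energy (harmonic, 1 atm) above the reactant at its lowest located minimum at ωB97M-V/def2-TZVP//B3LYP-D3(BJ)/def2-SVP in the gas phase that comes to 19.2 kcal/mol. Treating the low modes separately, I write down a barrier in free energy (low modes after Grimme, 1 atm) above the reactant at its lowest located minimum at ωB97M-V/def2-TZVP//B3LYP-D3(BJ)/def2-SVP in the gas phase that comes to 19.0 kcal/mol.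

One more choice remains. The standard state of a free energy for dissolved species is a fixed concentration of each species, in place of a fixed gas pressure. On that footing I have a barrier in free energy (harmonic, 1 M) above the reactant at its lowest located minimum at ωB97M-V/def2-TZVP//B3LYP-D3(BJ)/def2-SVP in the gas phase that comes to 19.2 kcal/mol. With the low modes treated separately again, I note a barrier in free energy (low modes after Grimme, 1 M) above the reactant at its lowest located minimum at ωB97M-V/def2-TZVP//B3LYP-D3(BJ)/def2-SVP in the gas phase that comes to 19.0 kcal/mol.

Now I go to where the step leads. The geometry level gives a reaction energy in electronic energy between the minima at the two ends of the path at B3LYP-D3(BJ)/def2-SVP in the gas phase that comes to -20.1 kcal/mol. The path's ends show a reaction energy in electronic energy between the minima at the two ends of the path at ωB97M-V/def2-TZVP//B3LYP-D3(BJ)/def2-SVP in the gas phase that comes to -18.0 kcal/mol. The separate molecules give a reaction energy in electronic energy between the separate, relaxed molecules of the two sides at ωB97M-V/def2-TZVP//B3LYP-D3(BJ)/def2-SVP in the gas phase that comes to -18.3 kcal/mol. The blind forecast of -17.0 kcal/mol for the reaction energy in electronic energy between the separate, relaxed molecules of the two sides at ωB97M-V/def2-TZVP//B3LYP-D3(BJ)/def2-SVP in the gas phase was 1.3 kcal/mol too high, which counts as a hit.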